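`[CH:4]#[N+:3][NH-:1].COB(OC)[CH:6]=[CH2:2]`

As drawn, C6 of the alkene carries a boron atom with two methoxy groups and stands next to the methylene end C2, while C4 and N1 of the other molecule each carry one hydrogen: `[CH:4]#[N+:3][NH-:1].COB(OC)[CH:6]=[CH2:2]>>COB(OC)[C@@H:6]1[NH:1][N:3]=[CH:4][CH2:2]1`. As drawn, from left to right, this step is a 1,3-dipolar cycloaddition of a nitrile imine to an alkene. The left side holds two molecules. The first, `[CH:4]#[N+:3][NH-:1]`, is a chain of three heavy atoms, C4, N3 and N1: C4 is triply bonded to N3, which bears a positive formal charge, and N1, singly bonded to N3, bears a negative one. The second, `[CH2:2]=[CH:6]B(OC)OC`, has its double bond between C6 and C2. The right side holds one molecule, `COB(OC)[C@H:6]1[CH2:2][CH:4]=[N:3][NH:1]1`, a five-membered ring of C6, N1, N3, C4 and C2 that bears no formal charges. Two bonds are new: C4-C2 forms between one end of the chain and the methylene end, and N1-C6 forms between the other end of the chain and the boron-bearing carbon. No bond is gone from the drawing. C2-C6 drops to a single bond. C4-N3, triple on the left, is drawn double on the right. C6 bears boron, hydrogen, N1 and C2 in the ring, and is drawn as a stereocentre of one configuration. Reaction energies are differences between the separate, relaxed molecules of the two sides; one set of geometries, optimised at B3LYP-D3(BJ)/def2-SVP, serves both levels; the energies are electronic, in the gas phase. This step's reaction energy is -55.6 kcal/mol at B3LYP/def2-SVP and -61.3 kcal/mol at B3LYP-D3(BJ)/def2-SVP; the shift is -5.7 kcal/mol. In this class, with 323 steps counted, the median shift is -7.1 kcal/mol, with eight of ten between -9.2 kcal/mol and -5.6 kcal/mol; among those counted, this step lies inside that span. On a further step of the class, its reaction energy at B3LYP/def2-SVP less 7.1 kcal/mol stands for the one at B3LYP-D3(BJ)/def2-SVP, give or take 2.1 kcal/mol, as far as that span reaches from the median; such a margin covers the move from one level to the other and says nothing of the error left at the second. On this step: -55.6 kcal/mol less 7.1 kcal/mol gives -62.7 kcal/mol; the value computed at B3LYP-D3(BJ)/def2-SVP is -61.3 kcal/mol; the difference, 1.4 kcal/mol, is inside the margin.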